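To make and break in `C[N:7]([CH:5]=O)[C:8](=O)[OH:1]>>C[N:7]=[C:8]=O.O=[CH:5][OH:1]`: C5-O1 has to be made, N7-C5 and C8-O1 have to be broken. By its class are meant the steps of two public data sets, computed anew, that share its pattern of bonds formed, broken and changed in order between the same elements.

The reactant is one open-chain molecule with N7 as its branch point. N7 carries three carbons: the methyl carbon, C5 and C8. C5 is a formyl carbon, with a doubly bonded oxygen and one hydrogen. C8 is a carboxyl carbon, with a doubly bonded oxygen and the hydroxyl oxygen O1, and O1 carries a hydrogen. N7 is therefore bonded to two carbonyl carbons, and O1 and C5 are linked through C8 and N7, three bonds apart as drawn. No atom bears a formal charge on either side of the arrow.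

The list of changes is short to write down: one bond forms, two break, and one gains order, all between carbon and oxygen or carbon and nitrogen. Beyond the reacting atoms stand the methyl group on N7, the hydrogen on C5, the doubly bonded oxygens on C5 and C8, and the hydrogen on O1. All five keep their bonds as drawn on both sides.

O1 changes partner: it is bonded to C8 in the reactant and to C5 in the products. One molecule gives two, methyl isocyanate and formic acid. In the formic acid, C5 now bears O1 beside its hydrogen and its doubly bonded oxygen. In the methyl isocyanate, N7-C8 rises to a double bond, N7 bears the methyl group and C8, and C8 has two double bonds, one to N7 and one to its oxygen.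

At the saddle point, the reacting atoms O1, C5, N7 and C8 form a ring of four atoms.

Both barriers are electronic energies in the gas phase, counted from the minimum at the reactant end of the path, on geometries from B3LYP-D3(BJ)/def2-SVP. The barrier of this step: 64.7 kcal/mol at B3LYP/def2-SVP; 65.1 kcal/mol at B3LYP-D3(BJ)/def2-SVP; the move, +0.4 kcal/mol. For that change the class's median is -0.3 kcal/mol over 143 steps computed alike; eight of ten lie between -1.0 kcal/mol and +0.3 kcal/mol; this step lies over the upper end of that span. A small median move, -0.3 kcal/mol: what counts on a next step of this class computed alike is the allowance, 0.7 kcal/mol around the barrier at B3LYP/def2-SVP with the median added: it held in eight of ten or more of these steps. On this step itself 64.7 kcal/mol with the median added gives 64.4 kcal/mol, 0.7 kcal/mol from the 65.1 kcal/mol at B3LYP-D3(BJ)/def2-SVP: within that allowance; that allowance is the span's longer side: a step can lie beyond the nearer end of the span and within the allowance; taken as it is, the barrier at B3LYP/def2-SVP misses that at B3LYP-D3(BJ)/def2-SVP by 0.4 kcal/mol; this step is one of the 143 steps counted.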